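`C=C[N:7]=[N+:2]=[N-:9].c1cncc(C[C:6]#[CH:5])c1>>C=C[n:7]1[n:2][n:9][c:6](Cc2cccnc2)[cH:5]1`

`C=C[N:7]=[N+:2]=[N-:9].CC(=O)OCC[C:6]#[CH:5]>>C=C[n:7]1[n:2][n:9][c:6](CCOC(C)=O)[cH:5]1`

Taken from left to right as drawn, the one reaction is a 1,3-dipolar cycloaddition of an azide to an alkyne and so is the other.

Same in both members: the left-hand side holds vinyl azide, a chain of N7, N2 and N9 with the vinyl group on N7 and N9 at the open end, beside a terminal alkyne, whose C5 carries hydrogen and whose C6 carries a methylene carbon. The right-hand side of each is one molecule with a five-membered ring of three nitrogens and two carbons. Around that ring the atoms run N7, N2, N9, C6, C5 and back to N7. Two bonds form: N7-C5 and N9-C6. The triple bond of the alkyne is gone, and C5 and C6 stand as ring neighbours. The one changed group stands on the methylene carbon: in the 3-pyridyl member this carbon bears the 3-pyridyl group, a pyridine ring, and in the acetoxymethyl member it bears the acetoxymethyl group, a second methylene joined to the ester oxygen of an acetate. On the left-hand side that group sits one carbon away from C6, with the methylene between them. On the right-hand side it sits one carbon away from C6 as well, and C6 is now a ring atom bonded to N9.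

Two reaction energies within 1.0 kcal/mol of each other are too close to call; otherwise the more negative one is named as the lower; at neither level is a structure relaxed again: reactants and products stand as optimised at B3LYP-D3(BJ)/def2-SVP; the four reaction energies are electronic energies, computed for the gas phase; both reaction energies are defined alike: the difference between the separate, relaxed molecules of the two sides, with the left-hand side subtracted. The 3-pyridyl member's reaction energy at B3LYP/def2-SVP amounts to -68.0 kcal/mol, the acetoxymethyl member's to -66.0 kcal/mol: the 3-pyridyl member is lower in reaction energy by 2.0 kcal/mol. At B3LYP-D3(BJ)/def2-SVP the 3-pyridyl member shows a reaction energy of -73.4 kcal/mol, the acetoxymethyl member one of -73.3 kcal/mol; the two differ by 0.1 kcal/mol: too close to call. Run the acetoxymethyl member's reaction forwards and the 3-pyridyl member's backwards, on paper: the energy of that exchange is the acetoxymethyl member's reaction energy less the 3-pyridyl member's. Between B3LYP/def2-SVP and B3LYP-D3(BJ)/def2-SVP the shifts in reaction energy are -5.4 kcal/mol for the 3-pyridyl member, -7.3 kcal/mol for the acetoxymethyl member; that takes the difference from +2.0 kcal/mol to +0.1 kcal/mol: a change of 1.9 kcal/mol. Within the class (420 counted pairs from 327 reactions), the median sizes are 6.4 kcal/mol for the shift of a reaction energy and 0.5 kcal/mol for the change of a difference; in eight pairs out of ten the change stays at 1.0 kcal/mol or less; for the 267 pairs that can be ranked at B3LYP/def2-SVP, the ranking at B3LYP-D3(BJ)/def2-SVP is the same in 229, reversed in 3 and too close to call in 35; this pair is part of that count. Looking ahead to the next pair of this class, carry the difference at B3LYP/def2-SVP over unchanged; eight times out of ten the difference at B3LYP-D3(BJ)/def2-SVP lies within 1.0 kcal/mol of that; in 229 of the 267 ranked pairs the lower member stays the same; for a single reaction energy the median shift is 6.4 kcal/mol, two times the difference's 0.5 kcal/mol or more; the 1.0 kcal/mol reflects how the differences scatter, not how accurate either level is. The rule, applied to this pair, misses by 1.9 kcal/mol, outside the 1.0 kcal/mol allowed; the 3-pyridyl member lies lower at B3LYP/def2-SVP, while at B3LYP-D3(BJ)/def2-SVP no lower member can be named.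

How often such an estimate holds was counted on some computed cases of the class; for further cases it may hold less often.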